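What bonds does `CC(C)/[CH:9]=[S+:7]/[O-:8].C/[CH:6]=[CH:5]/c1ccoc1>>CC(C)[C@H:9]1[S:7][O:8][C@H:5](c2ccoc2)[C@H:6]1C` have to make and break, and what does the choice of calculation do to its barrier?

C9-C6 and O8-C5 are the two new bonds, and nothing in the drawing breaks outright: C9-S7 drops to a single bond, and C6-C5 drops to a single bond. As drawn, from left to right, this step is a 1,3-dipolar cycloaddition of a sulfine (a thiocarbonyl oxide) to an alkene.

Start with the sulfine, whose reacting atoms stand in a row: C9, S7, O8. C9 bears one hydrogen and an isopropyl group and is joined by a double bond to S7. S7 carries the formal positive charge. O8, at the end of the row, carries the formal negative charge and is joined to S7 by a single bond. The isopropyl group and O8 are drawn trans across the double bond.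

The alkene offers C6 and C5 as its two ends. C6 bears one hydrogen and a methyl group. C5 bears one hydrogen and a furan ring, attached through the ring carbon one atom removed from the ring oxygen. The methyl group and the furan ring are drawn trans across the double bond.

The carbon end of the sulfine pairs with the methyl-bearing carbon, and its oxygen end with the furan-bearing carbon. What is new in the product is a five-membered ring of C9, S7, O8, C5 and C6, with no formal charges. S7 has two single bonds, to C9 and O8, while C9, C6 and C5 keep their groups and each has a drawn configuration.

At the saddle point the reacting atoms form a ring of five atoms, and the shape is endo. Endo and exo go by the alkene's methyl group here, and not by its aryl group.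

Geometries from B3LYP-D3(BJ)/def2-SVP; on them electronic energies in the gas phase, barriers from the separated molecules. At B3LYP/def2-SVP this step's barrier is 19.1 kcal/mol, at B3LYP-D3(BJ)/def2-SVP 7.5 kcal/mol: a move by -11.6 kcal/mol. That move has a median of -10.3 kcal/mol in its class (423 steps computed alike) and runs from -12.4 kcal/mol to -8.1 kcal/mol in eight of ten: this step lies inside that span. For a next step of this class computed alike: add the class's median to the barrier at B3LYP/def2-SVP and allow for 2.2 kcal/mol: so near the sum came to the barrier at B3LYP-D3(BJ)/def2-SVP in eight of ten or more of these steps. This step's own sum, 8.8 kcal/mol, misses its barrier at B3LYP-D3(BJ)/def2-SVP by 1.3 kcal/mol: within the allowance. The def2-SVP basis is too small for the bonds of oxidised sulfur. With the geometries unchanged, a better level, ωB97M-V/def2-TZVP, gives this step a barrier of 19.0 kcal/mol.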